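How far apart do the two ways of joining an aryl azide to an unsymmetrical alkyne lie?

The azide is `Fc1ccc([N:7]=[N+:2]=[N-:5])cc1`: N7 carries the fluorophenyl ring, N2 is the central nitrogen and N5 the terminal one. The alkyne is `CC(C)[C:3]#[C:4]C`, with the isopropyl group on C3 and the methyl group on C4. Each end of the azide chain has to find a carbon of the triple bond, and there are two ways to pair them. Path 1 is drawn as `Fc1ccc([N:7]=[N+:2]=[N-:5])cc1.CC(C)[C:3]#[C:4]C>>CC(C)[c:3]1[n:5][n:2][n:7](-c2ccc(F)cc2)[c:4]1C`: N7-C4 and N5-C3 are the new bonds, and the product is `Cc1c(C(C)C)nnn1-c1ccc(F)cc1`. Path 2 is drawn as `Fc1ccc([N:7]=[N+:2]=[N-:5])cc1.CC(C)[C:3]#[C:4]C>>CC(C)[c:3]1[n:7](-c2ccc(F)cc2)[n:2][n:5][c:4]1C`: here N7-C3 and N5-C4 are the new bonds, and the product is `C[c:4]1[n:5][n:2][n:7](-c2ccc(F)cc2)[c:3]1C(C)C`. Two bonds form on each path, and each product holds a five-membered ring of three nitrogens and two carbons. The bond from N7 to the fluorophenyl ring stays in place on both paths. The products part on one point: the carbon beside N7 bears the methyl group in the product of path 1 and the isopropyl group in the product of path 2.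

Three questions stand open. What lengths do the new bonds have at each transition state? What barrier does each path have? And which charges do the atoms carry at these saddle points? For the charges, by bond order is meant the Wiberg bond order in the IAO basis, by charge the IAO charge, at B3LYP-D3(BJ)/def2-SVP.

At each transition state the reacting atoms form a ring of five atoms: N7, N2, N5 and both alkyne carbons. For the pairing of N7 with the methyl-bearing carbon, N7-C4 at the transition state of path 1, 2.31 Å, is longer than N5-C3, 2.10 Å. For the pairing of N7 with the isopropyl-bearing carbon, N5-C4 at the transition state of path 2, 2.08 Å, is shorter than N7-C3, 2.31 Å. As for position along each path, the transition state is early in both paths.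

For the energies, unless the sentence names something else, read every energy as electronic energy at ωB97M-V/def2-TZVP on geometries from B3LYP-D3(BJ)/def2-SVP in the gas phase and every barrier as measured from the separated molecules. Each path has one transition state and one barrier to report. Set side by side, the barrier in electronic energy above the separated molecules at ωB97M-V/def2-TZVP//B3LYP-D3(BJ)/def2-SVP in the gas phase on path 2, 20.4 kcal/mol, and that on path 1, 20.2 kcal/mol, are about the same. Stated as a gap, the barrier in electronic energy above the separated molecules at ωB97M-V/def2-TZVP//B3LYP-D3(BJ)/def2-SVP in the gas phase of path 1 and that of path 2 lie 0.2 kcal/mol apart, which counts as about the same. On the question of the two orientations, path 1 and path 2 lie too close to name a winner.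

The two reactions end in different isomers, each with its own reaction energy. Path 1 has a reaction energy of -70.7 kcal/mol in electronic energy between the separate, relaxed molecules of the two sides at ωB97M-V/def2-TZVP//B3LYP-D3(BJ)/def2-SVP in the gas phase on path 1. Path 2 has a reaction energy of -69.7 kcal/mol in electronic energy between the separate, relaxed molecules of the two sides at ωB97M-V/def2-TZVP//B3LYP-D3(BJ)/def2-SVP in the gas phase on path 2.

Where do the two transition states differ? For the two azide termini, the two paths are about the same in the charge on N7 and the charge on N5, all at the transition state. The alkyne carbons remain to be looked at, each taken by the nitrogen it bonds to. For the carbon that bonds to N7, the calculation has C4 with a charge of -0.02 e at the transition state of path 1 and C3 with a charge of -0.02 e at the transition state of path 2. For the carbon that bonds to N5, it has C3 with a charge of -0.06 e at the transition state of path 1 and C4 with a charge of -0.04 e at the transition state of path 2.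

One further comparison remains for the reader: the barrier in electronic energy above the separated molecules at B3LYP-D3(BJ)/def2-SVP in the gas phase on path 2, 14.5 kcal/mol, and that on path 1, 14.2 kcal/mol, are about the same.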